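What does this ring give up, and what stands on each side of the step?

Start with what sits at the reacting atoms in the reactant, `C[C:3]1=[C:5](C(F)F)[N:6](C)[C:4](=[O:7])[C:1]1=O`. N6 carries a methyl group, and its neighbour C5 carries a difluoromethyl group. C4 carries the carbonyl oxygen O7, and C1 carries a carbonyl oxygen of its own. C3, the ring neighbour of C1, carries a methyl group. The reactant is a five-membered ring with one nitrogen atom. The whole step as drawn is `C[C:3]1=[C:5](C(F)F)[N:6](C)[C:4](=[O:7])[C:1]1=O>>C[C:3](/[C:5](C(F)F)=[N:6]/C)=[C:1]=O.[C-:4]#[O+:7]`. The step drawn here, read from left to right, is a loss of carbon monoxide from a pyrrole-2,3-dione to an imidoylketene.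

The product side holds two molecules: the open-chain imidoylketene `C/[N:6]=[C:5](/[C:3](C)=[C:1]=O)C(F)F` and carbon monoxide `[C-:4]#[O+:7]`. Two bonds break, N6-C4 and C4-C1. These are the two ring bonds of C4, which leaves with O7. No bond forms between atoms that were apart in the reactant. C1-C3 rises to a double bond, and C1 then stands doubly bonded to both C3 and its oxygen. N6-C5 rises to a double bond, and C3-C5 drops to a single bond. C4-O7, drawn double in the ring, is drawn triple in carbon monoxide, with a formal negative charge on C4 and a formal positive charge on O7.

The comparison is of electronic energies in the gas phase; both levels are run on one set of geometries, from B3LYP-D3(BJ)/def2-SVP; reaction energies are differences between the separate, relaxed molecules of the two sides. This step's reaction energy reads 41.4 kcal/mol at B3LYP-D3(BJ)/def2-SVP and 31.6 kcal/mol at ωB97M-V/def2-TZVP, a shift of -9.8 kcal/mol. Within the class, over 226 counted steps, the shift has a median of -10.5 kcal/mol, eight of ten from -11.2 kcal/mol to -9.6 kcal/mol; this step is among those counted and lies inside that span. For a further step of this class, the estimate of the reaction energy at ωB97M-V/def2-TZVP is the value at B3LYP-D3(BJ)/def2-SVP less 10.5 kcal/mol, give or take 0.9 kcal/mol (how far that span reaches from its median); such a margin covers the move from one level to the other and says nothing of the error left at the second. On this step: 41.4 kcal/mol less 10.5 kcal/mol gives 30.9 kcal/mol, against 31.6 kcal/mol at ωB97M-V/def2-TZVP; the difference, 0.7 kcal/mol, is inside the margin.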